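Which number should I quote as the barrier of this step?

Let us begin with the drawing, `Fc1cc(F)cc([C:4]([CH:9]=[C:10]=[O:1])=[O:7])c1.C[CH:2]=[O:8]>>C[C@H:2]1[O:7][C:4](c2cc(F)cc(F)c2)=[CH:9][C:10](=[O:1])[O:8]1`. C4 carries a phenyl ring with two fluorines and the acyl oxygen O7. Its neighbour C9 leads on to the ketene carbon C10, which holds O1. The other molecule has a methyl group on C2 and its oxygen O8 on the same carbon. Two bonds form, O7-C2 and C10-O8. C2-O8, O7-C4 and C9-C10 each drop to a single bond, and C4-C9 rises to a double bond. The product carries a six-membered ring.

The step drawn here, read from left to right, is a [4+2] cycloaddition of an alpha-oxoketene with a carbonyl compound to a 1,3-dioxin-4-one.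

Now, what might one expect from these structures? The forecaster reasoned that C10 should be strongly electrophilic and open in the plane to a lone pair of O8. It reasoned that this arrangement should avoid the orbital twisting of ordinary pericyclic reactions, so the barrier should be low. The forecaster thought the two fluorines should make O7 somewhat less nucleophilic and raise the barrier slightly. It expected the methyl group to make C2 only modestly less electrophilic than in formaldehyde. The forecaster reasoned that two pi bonds would be traded for two sigma bonds and a conjugated ring, and that this exchange should be downhill.

Let us fix a convention first: energies are given in electronic energy at ωB97M-V/def2-TZVP//B3LYP-D3(BJ)/def2-SVP in the gas phase, unless something else is named, and a barrier is counted from the separated molecules. For this step the calculation finds a 2.0 kcal/mol barrier in electronic energy above the separated molecules at ωB97M-V/def2-TZVP//B3LYP-D3(BJ)/def2-SVP in the gas phase. The blind forecast of 10.0 kcal/mol for the barrier in electronic energy above the separated molecules at ωB97M-V/def2-TZVP//B3LYP-D3(BJ)/def2-SVP in the gas phase came out 8.0 kcal/mol too high.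

That is your first number, and the others build on it. Next in line stands a 3.8 kcal/mol barrier in electronic energy with zero-point energy above the separated molecules at ωB97M-V/def2-TZVP//B3LYP-D3(BJ)/def2-SVP in the gas phase. Enthalpy brings a 3.2 kcal/mol barrier in enthalpy above the separated molecules at ωB97M-V/def2-TZVP//B3LYP-D3(BJ)/def2-SVP in the gas phase. The free energy of activation is the free-energy difference between the saddle point and its starting state, the quantity that enters the rate of a step. Its harmonic form comes to a 16.2 kcal/mol barrier in free energy (harmonic, 1 atm) above the separated molecules at ωB97M-V/def2-TZVP//B3LYP-D3(BJ)/def2-SVP in the gas phase. Treating the low modes differently yields a 16.7 kcal/mol barrier in free energy (low modes after Grimme, 1 atm) above the separated molecules at ωB97M-V/def2-TZVP//B3LYP-D3(BJ)/def2-SVP in the gas phase. A change of standard state brings a 14.3 kcal/mol barrier in free energy (harmonic, 1 M) above the separated molecules at ωB97M-V/def2-TZVP//B3LYP-D3(BJ)/def2-SVP in the gas phase. With both changes, we arrive at a 14.8 kcal/mol barrier in free energy (low modes after Grimme, 1 M) above the separated molecules at ωB97M-V/def2-TZVP//B3LYP-D3(BJ)/def2-SVP in the gas phase.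

Then ask where the count starts. The two partners can also form a complex, and that minimum is a starting point of its own. From there the calculation reaches a 7.7 kcal/mol barrier in electronic energy above the complex of the two partners at ωB97M-V/def2-TZVP//B3LYP-D3(BJ)/def2-SVP in the gas phase. The low-mode treatment at that zero has a 10.3 kcal/mol barrier in free energy (low modes after Grimme, 1 atm) above the complex of the two partners at ωB97M-V/def2-TZVP//B3LYP-D3(BJ)/def2-SVP in the gas phase. Counted from the complex of the two partners the barrier in electronic energy at B3LYP-D3(BJ)/def2-SVP in the gas phase is 7.6 kcal/mol higher than counted from the separated molecules. Keep basis-set superposition in mind: with a double-zeta basis, partners that sit close use each other's basis functions, so the complex and the saddle point both come out a few kcal/mol too low relative to the separated molecules.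

Finally, where does the step lead? The path ends with a -27.1 kcal/mol reaction energy in electronic energy between the minima at the two ends of the path at ωB97M-V/def2-TZVP//B3LYP-D3(BJ)/def2-SVP in the gas phase. Beside it stands a -26.8 kcal/mol reaction energy in electronic energy between the minima at the two ends of the path at B3LYP-D3(BJ)/def2-SVP in the gas phase. The two sides show a -32.8 kcal/mol reaction energy in electronic energy between the separate, relaxed molecules of the two sides at ωB97M-V/def2-TZVP//B3LYP-D3(BJ)/def2-SVP in the gas phase. The blind forecast of -24.0 kcal/mol for the reaction energy in electronic energy between the separate, relaxed molecules of the two sides at ωB97M-V/def2-TZVP//B3LYP-D3(BJ)/def2-SVP in the gas phase came out 8.8 kcal/mol too high.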